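Reading `FC(F)(F)c1cccc([C:1]([CH:9]=[C:2]=[O:6])=[O:5])c1.CO[C:10]#[CH:8]>>CO[c:10]1[o:5][c:1](-c2cccc(C(F)(F)F)c2)[cH:9][c:2](=[O:6])[cH:8]1` as drawn: C1 is a ketone carbon, double-bonded to O5 and carrying an aryl ring with a trifluoromethyl group meta to the point of attachment. Next to it stands C9, a carbon with one hydrogen, double-bonded to C2, and C2 is double-bonded to O6: that is the ketene end. On the alkyne, C10 carries a methoxy group through its oxygen and C8 carries one hydrogen.

As drawn, from left to right, this step is a [4+2] cycloaddition of an alpha-oxoketene with an alkyne to a 4H-pyran-4-one.

Note to self: the ketone and the ketene sit on one chain, with O5, C1, C9 and C2 in a row and O6 outside that row on C2. So the two ends that meet the alkyne are O5 and C2. The alkyne supplies its two carbons, C10 and C8. Which end bonds to which is worth keeping straight: O5 bonds to the methoxy-bearing C10, and C2 bonds to the hydrogen-bearing C8. Two bonds form, O5-C10 and C2-C8, and no bond breaks. Along the chain, O5-C1 drops to a single bond, C1-C9 rises to a double bond, and C9-C2 drops to a single bond. On the alkyne side, C10-C8 goes from triple to double. The new ring is six-membered and holds O5, C1, C9, C2, C8 and C10, with O5 as its one ring oxygen. In it C2 bears O6 as the ring carbonyl, C1 bears the aryl ring, C10 bears the methoxy group, and C9 and C8 each bear their hydrogen.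

Electronic energies in the gas phase, barriers from the separated molecules; both levels on geometries from B3LYP-D3(BJ)/def2-SVP. At B3LYP-D3(BJ)/def2-SVP this step's barrier is 2.5 kcal/mol, at ωB97M-V/def2-TZVP 9.3 kcal/mol: a move by +6.8 kcal/mol. Eight of ten of the 127 steps of its class computed alike show a move between +6.1 kcal/mol and +8.2 kcal/mol, with a median of +7.4 kcal/mol: this step lies inside that span. For a next step of this class computed alike: add the class's median to the barrier at B3LYP-D3(BJ)/def2-SVP and allow for 1.3 kcal/mol: in eight of ten or more of these steps the sum lay that near the barrier at ωB97M-V/def2-TZVP. This step's own sum, 9.9 kcal/mol, misses its barrier at ωB97M-V/def2-TZVP by 0.6 kcal/mol: within the allowance; without the median added the miss is 6.8 kcal/mol; this step is itself among the 127 steps counted.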